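Let us start with what sits on the reacting atoms in `CC(=O)[N-:9]/[N+:2](C)=[N:7]/C.C=CC[CH:1]=[CH2:6]>>C=CC[C@@H:1]1[N:7](C)[N:2](C)[N:9](C(C)=O)[CH2:6]1`. N9 carries the acetyl group and the formal negative charge. N2, the middle nitrogen, carries a methyl group and the formal positive charge, and N7 carries a methyl group too. On the other partner C1 bears the allyl chain, while C6 is a bare methylene end. The other double bond of that partner stays as drawn. N7-C1 and N9-C6 form, and N7-N2 and C1-C6 each drop to a single bond. The product is a five-membered ring of three nitrogens and two carbons. The step drawn here, read from left to right, is a 1,3-dipolar cycloaddition of an azimine to an alkene.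

Now, what might we anticipate from the drawing alone? The forecaster reasoned that a bent dipole like this one should pay little to deform. It reasoned that the acetyl group on N9 would draw the negative charge into its carbonyl. The forecaster thought that this would dull the dipole's reactivity toward the alkene. It expected only a moderate orbital match with a plain monosubstituted olefin.

For the overall energy, the forecaster reasoned that two pi bonds would be traded for two carbon-nitrogen single bonds. It argued that the charge separation of the dipole would be quenched. It expected the two adjacent nitrogen-nitrogen single bonds of the product to be weak. It also mistakenly expected the acetyl group to lose its conjugation with N9, which in the product is an amide nitrogen, still conjugated with the carbonyl. The forecaster judged that the step would still be clearly downhill on balance.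

How high is the climb, then? Barriers are counted from the separated molecules; unless something else is named they are given in electronic energy, in the gas phase, at ωB97M-V/def2-TZVP//B3LYP-D3(BJ)/def2-SVP. The path computed for this step runs through the endo saddle point. The calculation arrives at a barrier in electronic energy above the separated molecules at ωB97M-V/def2-TZVP//B3LYP-D3(BJ)/def2-SVP in the gas phase that comes to 15.1 kcal/mol. The blind forecast of 15.0 kcal/mol for the barrier in electronic energy above the separated molecules at ωB97M-V/def2-TZVP//B3LYP-D3(BJ)/def2-SVP in the gas phase came out 0.1 kcal/mol too low, which counts as a hit.

What do other levels say about the same saddle point? On the geometries optimised at B3LYP-D3(BJ)/def2-SVP, the saddle point's and those of the minima on both sides, the barrier in electronic energy above the separated molecules in the gas phase comes to 7.3 kcal/mol at B3LYP-D3(BJ)/def2-SVP, 12.7 kcal/mol at M06-2X/6-311+G(d,p), 15.4 kcal/mol at M06-2X/def2-TZVP, 13.1 kcal/mol at ωB97X-D/6-311+G(d,p) and 15.1 kcal/mol at ωB97M-V/def2-TZVP. We can write the shifts beside these values. Going from B3LYP-D3(BJ)/def2-SVP to M06-2X/6-311+G(d,p)//B3LYP-D3(BJ)/def2-SVP, in electronic energy in the gas phase, raises the barrier, counted from the separated molecules, by 5.4 kcal/mol. Next, going from B3LYP-D3(BJ)/def2-SVP to M06-2X/def2-TZVP//B3LYP-D3(BJ)/def2-SVP, in electronic energy in the gas phase, raises the barrier, counted from the separated molecules, by 8.0 kcal/mol. And going from B3LYP-D3(BJ)/def2-SVP to ωB97X-D/6-311+G(d,p)//B3LYP-D3(BJ)/def2-SVP, in electronic energy in the gas phase, raises the barrier, counted from the separated molecules, by 5.8 kcal/mol.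

Where does the step lead? The path ends with a reaction energy in electronic energy between the minima at the two ends of the path at ωB97M-V/def2-TZVP//B3LYP-D3(BJ)/def2-SVP in the gas phase that comes to -32.0 kcal/mol. The geometry's own level gives a reaction energy in electronic energy between the minima at the two ends of the path at B3LYP-D3(BJ)/def2-SVP in the gas phase that comes to -29.2 kcal/mol. We also have a reaction energy in electronic energy between the separate, relaxed molecules of the two sides at ωB97M-V/def2-TZVP//B3LYP-D3(BJ)/def2-SVP in the gas phase that comes to -45.8 kcal/mol. The blind forecast of -30.0 kcal/mol for the reaction energy in electronic energy between the separate, relaxed molecules of the two sides at ωB97M-V/def2-TZVP//B3LYP-D3(BJ)/def2-SVP in the gas phase came out 15.8 kcal/mol too high.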